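Start with what sits around the ring in `O=[C:9]1[CH:4]=[C:6](Cl)[C@@H:8]1C1CC1`, the starting material of the Z-alkene path, and in `O=[C:9]1[CH:4]=[C:6](Cl)[C@H:8]1C1CC1`, its partner on the E-alkene path. Both drawings show a four-membered carbon ring. C9 carries the ketone oxygen and is bonded to C4 and to C8. C4 holds a single hydrogen and is double-bonded to C6. C6 carries the chlorine. C8 is the one stereocentre, and it carries a hydrogen and the cyclopropyl group. The two drawings differ only in the handedness at C8: they are mirror images, and either enantiomer can take either path.

Now the reaction itself, `O=[C:9]1[CH:4]=[C:6](Cl)[C@@H:8]1C1CC1>>O=[C:9]=[CH:4]/[C:6](Cl)=[CH:8]/C1CC1` on one side and `O=[C:9]1[CH:4]=[C:6](Cl)[C@H:8]1C1CC1>>O=[C:9]=[CH:4]/[C:6](Cl)=[CH:8]\C1CC1` on the other. The bonds that change are the same in both. C9-C8 breaks and the ring opens. C9-C4 rises to a double bond, and C9 ends up as the central carbon of a ketene. C6-C8 rises to a double bond, and C4-C6 drops to a single bond. No bond of the cyclopropyl ring changes. What tells the paths apart is the geometry of the new alkene. In the Z-alkene the cyclopropyl group on C8 stands on the same side as the chlorine on C6 and opposite C4. In the E-alkene the cyclopropyl group stands on the same side as C4 and opposite the chlorine. The practical question is how high the barrier stands on each path.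

The forecaster reasoned that the ring would open with a twist at C8, with the cyclopropyl group turning either outward or inward. The forecaster judged that the Z-alkene would come from the outward turn and the E-alkene from the inward turn. The forecaster argued that an inward-turning cyclopropyl group would be pushed against the carbonyl carbon and the growing ketene, while a hydrogen turning inward would cost almost nothing. It reasoned that the bent ring bonds of the cyclopropyl group should help the breaking C9-C8 bond on the outward turn. It thought that the same filled orbitals would press into the filled region of that bond on the inward turn. The forecaster reasoned that both effects would point the same way. The forecaster expected that the Z-alkene path would have the lower barrier, and it guessed a figure for the gap.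

Energies come in here: unless something else is named, an energy here is an electronic energy at ωB97M-V/def2-TZVP on geometries from B3LYP-D3(BJ)/def2-SVP in the gas phase, and a barrier is counted from the reactant at its lowest located minimum. The blind forecast that the Z-alkene path would have the lower barrier holds: the barrier in electronic energy above the reactant at its lowest located minimum at ωB97M-V/def2-TZVP//B3LYP-D3(BJ)/def2-SVP in the gas phase on the E-alkene path, 30.3 kcal/mol, is higher than that on the Z-alkene path, 26.0 kcal/mol. As for the size of the gap, the blind forecast of 6.0 kcal/mol for the gap by which the Z-alkene path would lie below the other, both barriers taken in electronic energy above the reactant at its lowest located minimum at ωB97M-V/def2-TZVP//B3LYP-D3(BJ)/def2-SVP in the gas phase, came out 1.7 kcal/mol too large, which counts as a hit. The Z-alkene path is favoured over the E-alkene path, of the paths computed, and the barrier in electronic energy above the reactant at its lowest located minimum at ωB97M-V/def2-TZVP//B3LYP-D3(BJ)/def2-SVP in the gas phase of the Z-alkene path lies 4.3 kcal/mol below that of the E-alkene path.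

Next come the saddle points themselves, with the same four bonds changing on each path. A word on the yardstick comes along with them: the bond orders are of Wiberg's kind, in the IAO basis and the charges are IAO charges, at B3LYP-D3(BJ)/def2-SVP. Where along the opening do the two saddle points stand? The transition state is central in both paths. How far has the breaking bond gone, and what do its two ends carry? The two paths are about the same in the share of its change in bond order that C9-C8 has made, the charge on C9 and the charge on C8, all at the transition state.

That leaves the products, two alkenes that differ only in where the cyclopropyl group stands. Going from ring to open chain, the reaction energy in electronic energy between the separate, relaxed molecules of the two sides at ωB97M-V/def2-TZVP//B3LYP-D3(BJ)/def2-SVP in the gas phase on the E-alkene path, -0.8 kcal/mol, and that on the Z-alkene path, -1.7 kcal/mol, are about the same. One further pair of barriers comes from the geometry calculations themselves: the barrier in electronic energy above the reactant at its lowest located minimum at B3LYP-D3(BJ)/def2-SVP in the gas phase on the E-alkene path, 26.9 kcal/mol, is higher than that on the Z-alkene path, 22.3 kcal/mol.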